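`Brc1ccc[n:9]c1.C[C:6]1(C(F)(F)F)[O:8][O:4]1`

Bromine on the pyridine ring, and a methyl and a trifluoromethyl group on the dioxirane carbon C6: these are the groups around the reacting atoms in `Brc1ccc[n:9]c1.C[C:6]1(C(F)(F)F)[O:8][O:4]1>>Brc1ccc[n+:9]([O-:8])c1.C[C:6](C(F)(F)F)=[O:4]`. The step drawn here, read from left to right, is an oxidation of a pyridine at nitrogen to its N-oxide by a dioxirane. The pyridine `Brc1ccc[n:9]c1` is a ring of six atoms, five carbons and N9. N9 carries only its two ring bonds, and it bears neither a charge nor a group of its own. Both ring carbons next to N9 bear hydrogen. The bromine stands on the next ring carbon along on one side, with one ring carbon between it and N9. The remaining two ring carbons also bear hydrogen. The dioxirane `C[C:6]1(C(F)(F)F)[O:8][O:4]1` is a three-membered ring of C6, O8 and O4, in which the two oxygens are joined to each other and each is joined to C6. The four bonds of C6 go to O8, O4, the methyl carbon and the trifluoromethyl carbon. The two oxygens have different fates in this step. N9-O8 forms, while O8-O4 and O8-C6 break, and O8 leaves the three-membered ring for the nitrogen. O4-C6 rises to a double bond. New on the right are `[O-:8][n+:9]1cccc(Br)c1`, with a formal plus charge on N9 and a formal minus charge on O8, and the ketone `C[C:6](=[O:4])C(F)(F)F`, whose C6 now has three neighbours. Electronic energies in the gas phase, barriers from the separated molecules; both levels on geometries from B3LYP-D3(BJ)/def2-SVP. This step's barrier reads 17.9 kcal/mol at M06-2X/def2-TZVP and 14.8 kcal/mol at ωB97M-V/def2-TZVP, a move by -3.1 kcal/mol. Computed alike, 33 steps of its class show a median move of -3.4 kcal/mol; eight of ten moves range from -3.6 kcal/mol to -3.2 kcal/mol: this step lies over the upper end of that span. The barrier at ωB97M-V/def2-TZVP of a next step computed alike is estimated by its barrier at M06-2X/def2-TZVP with the class's median added, give or take 0.2 kcal/mol: no fewer than eight of ten counted steps lay within the allowance. Before anything is added, this step's two barriers stand 3.1 kcal/mol apart; the sum comes to 14.5 kcal/mol with the median, 0.3 kcal/mol away: outside the allowance. This step is not among the 33 steps counted.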